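`C[C@@H]1O[C@@H]([O:6][C@H:7]2[C@H:2]([OH:5])[O:1][C@H:4]([CH2:11]O)[C@@H:10]([O:8][C@@H]3O[C@@H](C)[C@H](O)[C@@H](O)[C@H]3O)[C@@H:9]2[OH:3])[C@H](O)[C@H](O)[C@H]1O`

Have a look at this one: a central sugar ring carries an outer sugar ring on each flank, one through the oxygen bridge O6 at C7, the other through the oxygen bridge O8 at C10. Each outer ring bears a methyl group and hydroxyl groups, while the central ring bears hydroxyl groups at C2 and C9 and a hydroxymethyl group at C4.

`C[C@@H]1O[C@@H]([O:6][C@H:7]2[C@H:2]([OH:5])[O:1][C@H:4]([CH2:11]O)[C@@H:10]([O:8][C@@H]3O[C@@H](C)[C@H](O)[C@@H](O)[C@H]3O)[C@@H:9]2[OH:3])[C@H](O)[C@H](O)[C@H]1O`

Start and end share this drawing, with every bond kept. The part that moves is the central ring, read around C10, C4, O1, C2, C7 and C9. The step is a tetrahydropyran ring leaving its chair. O8 on C10 is equatorial, C11 on C4 is equatorial, O5 on C2 is equatorial, O6 on C7 is equatorial and O3 on C9 is equatorial in the starting chair. Geometries and energies come from OrbMol v2, a neural network potential. A forecaster saw the drawing and the motion alone.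

The forecaster first read the ring as a sugar chair with every substituent pointing outward, about the most comfortable arrangement such a ring can have, and judged that leaving it should cost real energy. It placed the main cost at a half-chair-like passage with several ring bonds nearly eclipsed, and it added a further charge for neighbouring oxygens on C2, C7, C9 and C10 being pushed past one another. It also pictured a chain of hydrogen bonds around the rim in the gas phase, from O5 through O6 and O3 to O8, perhaps joined by the hydroxymethyl group at C4, and reasoned that distorting the ring would stretch this chain before new contacts could form. The outer sugars on O6 and O8, flanking O3, seemed to it likely to swing with the ring, keeping some contacts while adding drag. For the end form it pictured a twist-boat with some substituents pseudo-axial, losing part of the rim network but regaining hydrogen bonds across the ring, with O5 perhaps gaining a little from a more axial place beside O1. It therefore set that form a moderate step above the chair and put the barrier well above that step.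

Now for the calculation. The two minima are a chair and a boat-like form. The potential was trained to reproduce ωB97M-V/def2-TZVPD. The total pucker of the ring reads 0.53 Å at the saddle point, against 0.56 Å in the chair and 0.71 Å in the boat-like form. Numbers mean electronic energy, gas phase, with barriers from the first minimum. The calculation gives a 7.2 kcal/mol barrier. Only one starting conformer was followed. The guess for the barrier, 10.5 kcal/mol, lay 3.3 kcal/mol too high. The step ends 2.7 kcal/mol above its start. The end form sits behind a barrier of 4.5 kcal/mol for the way back. The guess for end minus start, 6.0 kcal/mol, lay 3.3 kcal/mol too high. This is the first leg of a ring inversion; the way on to the other chair was not computed.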